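Start with what sits around the reacting atoms. The diene `C[C:9]1=[CH:1]C[CH:6]=[CH:4]1` is a five-membered ring with a methyl group on C9, the carbon next to the terminus C1; the other terminus, C6, has the unsubstituted C4 as its neighbour. The aldehyde `FC(F)(F)[CH:5]=[O:2]` carries a trifluoromethyl group on the carbonyl carbon C5. Two bonds form, C1-C5 and C6-O2. C9-C4 rises to a double bond, while C1-C9, C4-C6 and C5-O2 each drop to a single bond. The reacting atoms make a ring of six atoms at the transition state, in the exo arrangement, and the product is the oxygen-bridged bicycle `CC1=C[C@@H]2C[C@H]1[C@@H](C(F)(F)F)O2`.

The forecaster reasoned that the ring already locks the diene in the shape needed for the cycloaddition. It reasoned that the methyl group feeds electron density into the diene and that the trifluoromethyl group pulls density out of the carbonyl. The forecaster concluded that this pairing should put the barrier under that of an unactivated cycloaddition of the same diene. For the reaction energy, the forecaster argued that a strong carbonyl pi bond is given up and that the new carbon-oxygen single bond would repay it incompletely. The forecaster therefore expected an energy release smaller than that of an all-carbon counterpart.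

Now the convention: barriers are counted from the separated molecules; unless something else is named they are given in electronic energy, in the gas phase, at ωB97M-V/def2-TZVP//B3LYP-D3(BJ)/def2-SVP. For this saddle point the calculation finds a 10.3 kcal/mol barrier in electronic energy above the separated molecules at ωB97M-V/def2-TZVP//B3LYP-D3(BJ)/def2-SVP in the gas phase. On the height of the climb, the blind forecast of 16.0 kcal/mol for the barrier in electronic energy above the separated molecules at ωB97M-V/def2-TZVP//B3LYP-D3(BJ)/def2-SVP in the gas phase lies 5.7 kcal/mol over the calculated value. The blind forecast of -14.0 kcal/mol for the reaction energy in electronic energy between the separate, relaxed molecules of the two sides at ωB97M-V/def2-TZVP//B3LYP-D3(BJ)/def2-SVP in the gas phase lies 8.0 kcal/mol over the calculated value.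

That is the bare electronic number, and other kinds of energy can be quoted for the same saddle point. With the vibrations counted in, going from electronic energy to electronic energy with zero-point energy at B3LYP-D3(BJ)/def2-SVP in the gas phase raises the barrier, counted from the separated molecules, by 2.1 kcal/mol. Next, going from electronic energy to enthalpy at B3LYP-D3(BJ)/def2-SVP in the gas phase raises the barrier, counted from the separated molecules, by 1.3 kcal/mol. The free energy is another matter: going from electronic energy to free energy (harmonic, 1 atm) at B3LYP-D3(BJ)/def2-SVP in the gas phase raises the barrier, counted from the separated molecules, by 15.2 kcal/mol. With the softest vibrations handled differently, going from electronic energy to free energy (low modes after Grimme, 1 atm) at B3LYP-D3(BJ)/def2-SVP in the gas phase raises the barrier, counted from the separated molecules, by 15.8 kcal/mol. The standard state of a free energy for dissolved species is a fixed concentration of one mole per litre for every species, in place of a fixed gas pressure. Quoted that way, the same saddle point has a 24.2 kcal/mol barrier in free energy (low modes after Grimme, 1 M) above the separated molecules at ωB97M-V/def2-TZVP//B3LYP-D3(BJ)/def2-SVP in the gas phase.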